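`C[c:7]1[n:5][n:6][n:9](-c2ccccc2-c2ccc(Cl)cc2)[n:8]1`

Look at what sits on the ring before anything else. You have a five-membered ring of one carbon and four nitrogens. C7 carries a methyl group. N9 carries a phenyl ring, and that ring has a para-chlorophenyl group on the carbon next to its point of attachment. N5, N6 and N8 carry no group at all. N5 and N6 sit side by side between C7 and N9, and N8 joins C7 and N9 on the other side of the ring.

Here is the step as drawn: `C[c:7]1[n:5][n:6][n:9](-c2ccccc2-c2ccc(Cl)cc2)[n:8]1>>C[C:7]#[N+:8][N-:9]c1ccccc1-c1ccc(Cl)cc1.[N:5]#[N:6]`. As drawn, from left to right, this step is a loss of dinitrogen from a 2-substituted tetrazole to a nitrile imine.

So which bonds have to go? C7-N5 and N9-N6 break, the pair N5 and N6 leaves as dinitrogen, and C7, N8 and N9 stay joined in an open chain.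

What might you expect from these structures alone? The forecaster reasoned that both ring bonds should break through a single transition state with no intermediate. The forecaster thought that N9-N6 would stretch first, because a single bond between two nitrogens should be weaker. It expected C7-N5 to come later as part of a sturdier carbon-nitrogen framework. The forecaster argued that the open fragments should lie above the ring in electronic energy, and it reasoned that the transition state should therefore sit late on the way to them. The forecaster guessed a number for the barrier from the strong heating that tetrazoles of this kind were thought to need.

Now walk the path from the reactant end, and keep this in mind: unless something else is named, an energy here is an electronic energy at B3LYP-D3(BJ)/def2-SVP in the gas phase and a barrier is counted from the minimum at the reactant end of the path. Bond orders are Wiberg bond orders in the IAO basis.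

Keep your eye on C7-N5 and N9-N6: 26% of the way along the stretch of the path in which the bonds change, the electronic energy at B3LYP-D3(BJ)/def2-SVP in the gas phase lies 24.9 kcal/mol above the minimum at the reactant end of the path; C7-N5 measures 1.40 Å (bond order 1.14), N9-N6 measures 1.82 Å (0.73).

Where does the transition state lie? The transition state lies at 60% of the stretch of the path in which the bonds change. Now read C7-N5 and N9-N6 again: 60% of the way along the stretch of the path in which the bonds change, the electronic energy at B3LYP-D3(BJ)/def2-SVP in the gas phase lies 36.7 kcal/mol above the minimum at the reactant end of the path; C7-N5 measures 1.78 Å (bond order 0.54), N9-N6 measures 2.19 Å (0.31).

The path goes on beyond the point at 60% of that stretch: the energy there is still 21.3 kcal/mol above the minimum at the product end of the path. The calculation finds a reaction energy of 15.4 kcal/mol in electronic energy between the minima at the two ends of the path at B3LYP-D3(BJ)/def2-SVP in the gas phase.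

How high is the barrier? The climb comes out as a 45.3 kcal/mol barrier in electronic energy above the minimum at the reactant end of the path at ωB97M-V/def2-TZVP//B3LYP-D3(BJ)/def2-SVP in the gas phase. Beside it stands a 36.7 kcal/mol barrier in electronic energy above the minimum at the reactant end of the path at B3LYP-D3(BJ)/def2-SVP in the gas phase. The blind forecast of 37.0 kcal/mol for the barrier in electronic energy above the minimum at the reactant end of the path at B3LYP-D3(BJ)/def2-SVP in the gas phase proved 0.3 kcal/mol too high, which counts as a hit.

Do the two bonds change together or one after the other? The blind forecast that N9-N6 would change before C7-N5 along the path holds: along the path N9-N6 changes before C7-N5. In numbers, N9-N6 has made half of its change by 32% of the stretch of the path in which the bonds change, and C7-N5 has made half of its change by 55% of that stretch.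

Concerning the character of the saddle point, the blind forecast that the transition state would be late holds: early or late is judged here by the bond orders: on average the two breaking bonds have come 68% of their way at the transition state (early under 40%, late over 60%), which makes it late; the place on the way, in per cent of the stretch, is a second measure.

The blind forecast that the path would run in one stage holds: the path runs in one stage.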